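`[H]/N=[C:2](/C)[CH:3](O)[C:8](=C)[OH:9]>>C=[C:8]=[CH:3]O.[H]/N=[C:2](/C)[OH:9]` As drawn, the reactant is an imine whose carbon carries a methyl group and a hydroxy-bearing carbon, and that carbon is joined to an enol group. C2-O9 forms, while C3-C2 and C8-O9 break, and the reacting atoms close a ring of four atoms at the transition state. The fragments are a hydroxyallene and an imidic acid. In the calculation the product end of the path is one complex in which the product molecules lie side by side.

The Wiberg bond orders (IAO basis, at B3LYP-D3(BJ)/def2-SVP) of the bonds that change, each at the reactant end of the path, at the transition state and at the product end: C2-O9 0.00, 0.71, 1.10; C3-C2 0.94, 0.55, 0.00; C8-O9 1.09, 0.37, 0.00; C3-C8 0.96, 1.22, 1.81. C8-O9 is the bond from the enol carbon to its hydroxyl oxygen, and C3-C2 links the hydroxy-bearing carbon to the imine carbon; among the bonds that form or break the one furthest along at the transition state is C8-O9, which breaks, at 66% of its change in bond order; the one least far along is C3-C2, which breaks, at 41%. Over the bonds that form or break (C2-O9, C3-C2 and C8-O9), and not over those that only change their order, the synchronicity at the transition state comes to 0.86; at 1 all of them would have gone through the same share of their change in bond order.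

The IAO charges on the labelled atoms, at B3LYP-D3(BJ)/def2-SVP, in e, again at the reactant end of the path, the transition state and the product end: C2 0.17, 0.32, 0.40; C3 0.04, -0.03, 0.04; C8 0.22, 0.19, -0.10; O9 -0.46, -0.48, -0.45. C2 is the imine carbon, doubly bonded to nitrogen and flanked by the methyl group; among the labelled atoms C2 has become more positive by 0.15 e on the way to the transition state, more than any other. Of the whole shift in charge on the labelled atoms the larger part lies after the transition state. Reactant end of the path, transition state, product end: in that order, the sum of the Wiberg orders of the changing bonds that end at one atom: C2 (C2-O9 and C3-C2): 0.94, 1.26, 1.10, the transition state's the highest of the three.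

For the passage of the hydroxyl group from the enol carbon to the imine carbon through this four-membered ring, the calculation finds a barrier in electronic energy above the minimum at the reactant end of the path at ωB97M-V/def2-TZVP//B3LYP-D3(BJ)/def2-SVP in the gas phase that comes to 90.4 kcal/mol.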